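`FC[C:1](CF)=[O+:5][O-:9].CCCC[OH:2]`

Two bonds have to be made and one broken: C1-O2 and O9-H2 form, and O2-H2 breaks, in `FC[C:1](CF)=[O+:5][O-:9].CCCC[OH:2]>>CCCC[O:2][C:1](CF)(CF)[O:5][OH:9]`. As drawn, from left to right, this step is an addition of the O-H bond of a single water or alcohol molecule across a carbonyl oxide, computed in the gas phase. In `[O-:9][O+:5]=[C:1](CF)CF`, C1 carries two fluoromethyl groups and a double bond to O5; O5 bears the formal positive charge, and the terminal O9 bears the formal negative charge. In `CCCC[OH:2]`, O2 carries H2 and a butyl chain. The drawing of `CCCC[O:2][C:1](CF)(CF)[O:5][OH:9]` has C1 joined to O2 and to O5 by single bonds, with O5 joined to O9 and the former H2 on O9. C1 thus starts with three neighbours as drawn and ends with four. So C1-O5 drops to a single bond, and H2 moves from O2 to O9. The two fluoromethyl groups stand on C1 on both sides of the arrow, and the butyl chain stays on O2. The link between O5 and O9 is drawn as a single bond on both sides.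

For the energies along this path, unless something else is named, barriers are counted from the complex of the two partners and given in electronic energy, in the gas phase, at B3LYP-D3(BJ)/def2-SVP. Throughout, bond orders are Wiberg bond orders in the IAO basis. The pairs to watch are C1 with O2, O9 with the former H2, and O2 with H2: the point at 1% of the stretch of the path in which the bonds change has an electronic energy at B3LYP-D3(BJ)/def2-SVP in the gas phase of 2.9 kcal/mol above the complex of the two partners, with 2.34 Å for C1-O2 (bond order 0.11), 1.78 Å for O9-H2 (0.12), 0.99 Å for O2-H2 (0.76).

Where does the transition state lie? The transition state comes at 36% of the stretch of the path in which the bonds change. What do the three pairs of atoms look like at that saddle point? The point at 36% of the stretch of the path in which the bonds change has an electronic energy at B3LYP-D3(BJ)/def2-SVP in the gas phase of 5.8 kcal/mol above the complex of the two partners, with 1.97 Å for C1-O2 (bond order 0.36), 1.46 Å for O9-H2 (0.28), 1.07 Å for O2-H2 (0.60). How high does the saddle point stand? In the calculation, the climb comes out as a barrier of 5.8 kcal/mol at B3LYP-D3(BJ)/def2-SVP in the gas phase, in electronic energy, above the complex of the two partners. Right beside it stands a barrier of 6.1 kcal/mol at ωB97M-V/def2-TZVP//B3LYP-D3(BJ)/def2-SVP in the gas phase, in electronic energy, above the complex of the two partners. How far have the bond changes come at the transition state? Judged by how far the bond changes have come at the transition state, 27% on average (under 40% early, over 60% late), the transition state is early; the per cent of the stretch says where it lies on the way, which is another measure.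

The path runs in one stage. Do O9-H2 and O2-H2 change together or one after the other? Along the path O9-H2 and O2-H2 change together. For the same two bonds, at the transition state, O9-H2 and O2-H2 are about equally far along. At which point of the stretch is each of the three drawn bonds half changed? C1-O2 is half changed at 44% of the stretch of the path in which the bonds change, O9-H2 is half changed at 45% of that stretch, and O2-H2 is half changed at 45% of that stretch.

One further point brings back the same three pairs of atoms: the point at 97% of the stretch of the path in which the bonds change has an electronic energy at B3LYP-D3(BJ)/def2-SVP in the gas phase of 27.2 kcal/mol below the complex of the two partners, with 1.43 Å for C1-O2 (bond order 0.94), 0.98 Å for O9-H2 (0.81), 1.91 Å for O2-H2 (0.06). The point at 97% of that stretch is not the path's end: its energy stands 5.5 kcal/mol above the minimum at the product end of the path. The calculation finds a reaction energy of -32.7 kcal/mol at B3LYP-D3(BJ)/def2-SVP in the gas phase, in electronic energy, between the minima at the two ends of the path.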